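`C=C[CH2:9][C:5](=[C:2]=N)[NH2:1]`

What has to change in this step? C9-C2 forms and C9-C5 breaks, and that is the whole list of bonds made and lost as drawn. The reactant is `C=C[CH2:9][C:5](=[C:2]=N)[NH2:1]`. Here the allyl methylene C9 hangs on C5, which also carries the amino nitrogen N1 and is doubly bonded to C2, the carbon that ends in the imine nitrogen. The product is `[H]/N=[C:2](/[C-:5]=[NH2+:1])[CH2:9]C=C`. Now C9 sits on C2, C5 is drawn with a negative formal charge, and N1 with a positive one. So the allyl group walks from one carbon to its neighbour. C9, C5 and C2 are the reacting atoms, and at the saddle point they form a ring of three atoms.

A drawing says nothing about cost. Before any number can be read, one has to know what kind of number it is. The convention is this: unless something else is named, an energy here is an electronic energy at B3LYP-D3(BJ)/def2-SVP in the gas phase, and a barrier is counted from the minimum at the reactant end of the path. The saddle point and the minima on both sides were optimised at that level, and the other two levels are single points on those geometries.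

How much does the barrier move when the level changes? Which way does it go? And do the two other levels move it by the same amount?

Take the shifts one level after the other. By the calculation, set against B3LYP-D3(BJ)/def2-SVP, M06-2X/def2-TZVP//B3LYP-D3(BJ)/def2-SVP raises the barrier, counted from the minimum at the reactant end of the path, by 3.0 kcal/mol, both in electronic energy in the gas phase. Going on to the next level, set against B3LYP-D3(BJ)/def2-SVP, ωB97M-V/def2-TZVP//B3LYP-D3(BJ)/def2-SVP raises the barrier, counted from the minimum at the reactant end of the path, by 3.7 kcal/mol, both in electronic energy in the gas phase.

What, then, are the heights themselves? For this one migration of the allyl group the calculation finds that the barrier in electronic energy above the minimum at the reactant end of the path in the gas phase, always with the saddle point and the minima on both sides as optimised at B3LYP-D3(BJ)/def2-SVP, comes to 48.9 kcal/mol at B3LYP-D3(BJ)/def2-SVP, 51.9 kcal/mol at M06-2X/def2-TZVP and 52.5 kcal/mol at ωB97M-V/def2-TZVP.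

What remains to ask is where the product end of the path lies. At the geometry's own level the calculation gives a reaction energy in electronic energy between the minima at the two ends of the path at B3LYP-D3(BJ)/def2-SVP in the gas phase that comes to 16.7 kcal/mol. The next level yields a reaction energy in electronic energy between the minima at the two ends of the path at M06-2X/def2-TZVP//B3LYP-D3(BJ)/def2-SVP in the gas phase that comes to 17.7 kcal/mol. The third level returns a reaction energy in electronic energy between the minima at the two ends of the path at ωB97M-V/def2-TZVP//B3LYP-D3(BJ)/def2-SVP in the gas phase that comes to 15.2 kcal/mol.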